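How do this sulfine and this unsaturated aldehyde join up, and how high is the barrier of the step?

Start with the ring of atoms in which the bonds change, and read it off the reaction as drawn: `C/[C:7](C1OCCO1)=[S+:6]\[O-:2].O=C[CH:9]=[CH2:3]>>C[C@@:7]1(C2OCCO2)[S:6][O:2][CH2:3][C@@H:9]1C=O`. At the saddle point the reacting atoms form a ring of five atoms: C7, S6, O2, C3 and C9. The step drawn here, read from left to right, is a 1,3-dipolar cycloaddition of a sulfine (a thiocarbonyl oxide) to an alkene. This sulfine has two forms, and this step starts from the one with the larger group on carbon across from the oxygen; its barrier and reaction energy count from that form alone.

Take the sulfine. C7 carries a methyl group and a dioxolane ring, attached through the ring carbon between its two oxygens, and is double-bonded to S6. S6 bears a formal positive charge, and O2, the terminal oxygen on S6, bears a formal negative charge. The other molecule is an aldehyde with the double bond C9-C3: C9 bears the formyl group and one hydrogen, and C3 is a methylene end. Two bonds form: C7-C9 joins the sulfine carbon to the formyl-bearing alkene carbon, and O2-C3 joins the terminal oxygen to the methylene end. C7-S6 drops to a single bond, and C9-C3 drops to a single bond. The transition state is endo, with the formyl group as the reference group on the alkene, and s-trans. New in the product is a saturated five-membered ring free of formal charges, in which C7 and C9 are stereocentres as drawn and C3 is a methylene group bonded to O2.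

B3LYP-D3(BJ)/def2-SVP for energies, geometries and harmonic frequencies alike, ideal gases at 298.15 K and 1 atm each; in this class two molecules meet at the saddle point, and barriers count from the separated molecules. A free energy of activation holds more than the electronic barrier: the changes in zero-point energy and thermal enthalpy, and the entropy change times minus the temperature. A correction of +15.1 kcal/mol leads from this step's barrier of 7.9 kcal/mol in electronic energy to 23.0 kcal/mol in free energy. Two molecules become one unit at the saddle point, so free motion turns into vibration: the entropy term alone comes to +14.3 kcal/mol. 491 steps of the class are counted: their median correction is +14.9 kcal/mol, and four of five run from +14.0 kcal/mol to +15.8 kcal/mol; this step's correction lies inside that range. An estimate for a further step of the class: its electronic barrier and 14.9 kcal/mol on top, give or take 0.9 kcal/mol; at least four counted steps in five bear that out. Tried on this step: 7.9 kcal/mol and 14.9 kcal/mol add up to 22.8 kcal/mol; the calculation gives 23.0 kcal/mol: 0.2 kcal/mol off, inside the margin. Oxidised sulfur needs a larger basis than def2-SVP. This step's electronic barrier is better taken from ωB97M-V/def2-TZVP, which on the same geometries gives 19.7 kcal/mol.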